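Let us put the step on the board, `CC(C)[C:6](C)(C)[C:8]([N-:5][O:1][C:4](C)=O)=[O:7]>>C[C:4](=O)[O-:1].CC(C)[C:6](C)(C)[N:5]=[C:8]=[O:7]`, and read off the bonds: C6-N5 forms, while C6-C8 and N5-O1 break. C6 carries two methyl groups and an isopropyl group, and it is joined to C8 on the left of the arrow and to N5 on the right. N5 carries the formal negative charge on the left, and O1 carries it on the right. C8-N5 rises to a double bond in the same step.

The step drawn here, read from left to right, is a Lossen rearrangement of an O-acyl hydroxamate anion to an isocyanate and a carboxylate ion.

So what do we want to know? How high is the saddle point between these two ends? Which number do we mean when we say "the barrier"? From which starting point do we count it?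

We begin by fixing our convention: unless the sentence names something else, read every energy as electronic energy at ωB97M-V/def2-TZVP on geometries from B3LYP-D3(BJ)/ma-def2-SVP (with p functions on hydrogen) in a conductor-like polarizable continuum model of water and every barrier as measured from the reactant at its lowest located minimum; the geometries were optimised in that medium too. With bare electronic energy on the board, the step has a barrier that comes to 29.5 kcal/mol in electronic energy above the reactant at its lowest located minimum at ωB97M-V/def2-TZVP//B3LYP-D3(BJ)/ma-def2-SVP (with p functions on hydrogen) in a conductor-like polarizable continuum model of water.

Now let us walk along the kinds of energy, one at a time. Zero-point energy comes next, and we write a barrier that comes to 27.0 kcal/mol in electronic energy with zero-point energy above the reactant at its lowest located minimum at ωB97M-V/def2-TZVP//B3LYP-D3(BJ)/ma-def2-SVP (with p functions on hydrogen) in a conductor-like polarizable continuum model of water. Enthalpy is the following kind, with a barrier that comes to 27.6 kcal/mol in enthalpy above the reactant at its lowest located minimum at ωB97M-V/def2-TZVP//B3LYP-D3(BJ)/ma-def2-SVP (with p functions on hydrogen) in a conductor-like polarizable continuum model of water. Free energy brings us to a barrier that comes to 25.8 kcal/mol in free energy (harmonic, 1 atm) above the reactant at its lowest located minimum at ωB97M-V/def2-TZVP//B3LYP-D3(BJ)/ma-def2-SVP (with p functions on hydrogen) in a conductor-like polarizable continuum model of water.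

The treatment of low modes after Grimme places the entropy of each vibration between that of a harmonic oscillator and that of a free rotor, the softer the vibration, the closer to the rotor, while zero-point energy and enthalpy stay harmonic. With that treatment we write a barrier that comes to 26.2 kcal/mol in free energy (low modes after Grimme, 1 atm) above the reactant at its lowest located minimum at ωB97M-V/def2-TZVP//B3LYP-D3(BJ)/ma-def2-SVP (with p functions on hydrogen) in a conductor-like polarizable continuum model of water.

The standard state is our next change of setting. For the harmonic treatment we now have a barrier that comes to 25.8 kcal/mol in free energy (harmonic, 1 M) above the reactant at its lowest located minimum at ωB97M-V/def2-TZVP//B3LYP-D3(BJ)/ma-def2-SVP (with p functions on hydrogen) in a conductor-like polarizable continuum model of water. For the Grimme treatment the board carries a barrier that comes to 26.2 kcal/mol in free energy (low modes after Grimme, 1 M) above the reactant at its lowest located minimum at ωB97M-V/def2-TZVP//B3LYP-D3(BJ)/ma-def2-SVP (with p functions on hydrogen) in a conductor-like polarizable continuum model of water.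

Now the starting point of the count. So far we have counted from the reactant at its lowest located minimum. The minimum at the reactant end of the path is a starting point of its own, and from there the calculation finds a barrier that comes to 29.4 kcal/mol in electronic energy above the minimum at the reactant end of the path at ωB97M-V/def2-TZVP//B3LYP-D3(BJ)/ma-def2-SVP (with p functions on hydrogen) in a conductor-like polarizable continuum model of water.

Where does the step lead? On the right of the arrow stand `CC(=O)[O-]` and `CC(C)C(C)(C)N=C=O`.

The step has a reaction energy of -33.9 kcal/mol in electronic energy between the minima at the two ends of the path at ωB97M-V/def2-TZVP//B3LYP-D3(BJ)/ma-def2-SVP (with p functions on hydrogen) in a conductor-like polarizable continuum model of water.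

We also note a reaction energy of -39.3 kcal/mol in electronic energy between the minima at the two ends of the path at B3LYP-D3(BJ)/ma-def2-SVP (with p functions on hydrogen) in a conductor-like polarizable continuum model of water.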